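The bonds that have to be made and broken all belong to the four-membered ring of the reactant, as the drawn reaction shows: `CO[C:1]1=[CH:8][C@H:9](O[Si](C)(C)C)[C:4]1=O>>CO[C:1](/[CH:8]=[CH:9]/O[Si](C)(C)C)=[C:4]=O`. C4-C9 is the one bond that breaks, and no new bond joins two atoms that were apart. Going round the ring, C1 carries the methoxy group and is double-bonded to C8; C8 bears a hydrogen and is joined to C9; C9 bears a hydrogen and the trimethylsilyloxy group and is a stereocentre; C9 is joined to the carbonyl carbon C4; and C4 is joined to C1. With C4-C9 gone, the other three ring bonds are rewritten. C4-C1 rises to a double bond. C4 then carries two double bonds, one to its oxygen and one to C1: this is the ketene unit of the product. C1-C8 drops to a single bond. C8-C9 rises to a double bond, drawn trans in the product, and the stereocentre at C9 is gone. In curved-arrow bookkeeping two electron pairs are moved: the pair of C4-C9 is redrawn between C8 and C9, and the second pair of the C1-C8 double bond is redrawn between C1 and C4. Nothing leaves and nothing joins: the product is an isomer of the reactant, an open chain with the methoxy group still on C1 and the trimethylsilyloxy group still on C9. What remains open is the height of the saddle point between these two structures.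

Each number in a solvent rests on single points at the gas-phase geometries, in electronic energy at B3LYP-D3(BJ)/def2-SVP, and is set against the gas phase; the barrier is counted from the minimum at the reactant end of the path; up to 0.5 kcal/mol counts as about the same. For the opening of the ring, the calculation finds a barrier of 24.6 kcal/mol in the gas phase. With the conductor-like model, acetonitrile raises the barrier by 0.5 kcal/mol; toluene raises it by 0.3 kcal/mol: both count as about the same as in the gas phase. With SMD, acetonitrile raises the barrier by 1.0 kcal/mol; toluene raises it by 0.7 kcal/mol. Which of the two continuum models is used, the conductor-like one or SMD, moves the barrier by no more than 0.5 kcal/mol for either solvent. The structures at the two ends of the path are those drawn above, the four-membered ring at one end and the open chain at the other. The charges are IAO charges. The labelled atoms are C1, C8, C9 and C4, the carbons of the ring as drawn: at them C4-C9 breaks, C4-C1 and C8-C9 rise to double bonds, and C1-C8 drops to a single bond. The labelled atoms bear 0.13 e less charge, whatever its sign, at the transition state than at the reactant end of the path. In every 100 steps computed alike whose labelled atoms bear over 0.10 e less charge, signs aside, at the transition state, acetonitrile in the conductor-like model lowers the barrier in 30, raises it in 35 and leaves it about the same in 35: this step belongs to the 35 with about the same barrier; in SMD acetonitrile raises this step's barrier.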